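A: The step as drawn is `[CH2:8]=[C:3]1[C@H](c2c(OC1=O)cc(OC)cc2OC)C=C.[CH:5]1CCCCC1>>C=C[C@H]1c2c(OC)cc(OC)cc2OC([C:3]1[CH2:8][CH:5]1CCCCC1)=O`. C8 is a methylene end, doubly bonded to C3 and carrying two hydrogens. C3 is bonded to the carbonyl carbon of the ring ester, and its other ring neighbour is the carbon that bears the vinyl group. C5, the radical carbon of the cyclohexyl radical, has two ring carbons and one hydrogen on it.

B: Does the ester group sit on the atom that C5 attacks, or next to it?

A: Next to it: the carbonyl carbon sits on C3, and C5 bonds to C8.

B: Which bonds change?

A: One bond forms, C8-C5. C3-C8 becomes a single bond, and C3 is the radical carbon in the drawn product. The drawing shows an addition of a carbon radical at the unsubstituted end of an alkene that bears a carbonyl group.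

B: Two questions about the transition state, then. How far apart are C8 and C5 there, and how long is C3-C8?

A: The transition state has C8-C5 at 2.39 Å in the transition state, beside a C3-C8 distance of 1.35 Å at the saddle.

B: And the pictures on either side of it?

A: The optimised structures have a C3-C8 distance of 1.33 Å at the reactant end and C3-C8 at 1.48 Å at the path's end. Beside it stands C8-C5 at 1.55 Å in the path's last minimum.

B: How high is the step?

A: For the energies, barriers start from the complex of the two partners, as gas-phase electronic energy. Energies and coordinates stem from the neural network potential OrbMol v2. The computation yields a barrier of 4.8 kcal/mol. The start is one located arrangement of the partners, in one conformer, which need not be the lowest.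

B: And where does the step finish?

A: It comes out with a reaction energy of -29.4 kcal/mol between the two end minima. The potential approximates ωB97M-V in def2-TZVPD.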